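`[F:9][C:8][F:1].CCOC(C)(C)[C:4]#[CH:5]`

You have two fluorines on C8, a single hydrogen on C5, and on C4 a saturated carbon that bears two methyl groups and an ethoxy group: `[F:9][C:8][F:1].CCOC(C)(C)[C:4]#[CH:5]>>CCOC(C)(C)[C:4]1=[CH:5][C@:8]1([F:9])[F:1]`. The step drawn here, read from left to right, is an addition of a singlet carbene to an alkyne (a cyclopropene forms).

What are the two molecules? The carbene is one carbon, C8, with F9 and F1 on it and nothing else. Its partner is a terminal alkyne: a triple bond joins C5 to C4, C5 stands at the end of the chain and holds the hydrogen, and C4 holds the branched side chain. Walk outward along that side chain from C4. The carbon next to C4 carries the two methyl groups and an oxygen, and the oxygen carries an ethyl group. None of these side-chain atoms has a bond that changes in this step.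

Which bonds do change? Two bonds form, C8-C5 and C8-C4, and both end on the carbene carbon. And C5-C4? It is a triple bond in the alkyne and a double bond in the product. Does anything leave? Nothing does: every atom on the left of the arrow stands on the right as well, and the drawing shows no bond broken. What is new in the product? A three-membered carbon ring of C4, C5 and C8, with the double bond inside it; C8 now bears F9, F1 and both ring bonds, four bonds against the two it has in the carbene, while C5 still holds its hydrogen and C4 its side chain.

Counted from the separated molecules: electronic energies, gas phase, geometries from B3LYP-D3(BJ)/def2-SVP throughout. -4.2 kcal/mol: by so much this step's barrier moves from B3LYP/def2-SVP, 9.1 kcal/mol, to B3LYP-D3(BJ)/def2-SVP, 4.9 kcal/mol. The 46 steps of its class computed alike show -4.8 kcal/mol in the median for that change, eight of ten between -5.2 kcal/mol and -3.8 kcal/mol: this step lies inside that span. What to allow for on a next step of this class computed alike: 1.0 kcal/mol around the barrier at B3LYP/def2-SVP with the class's median added, as in eight of ten or more of these steps. For this step too the sum came within the allowance: 4.3 kcal/mol, 0.6 kcal/mol from its barrier at B3LYP-D3(BJ)/def2-SVP; without the median added the miss is 4.2 kcal/mol; this step is one of the 46 steps counted.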